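What barrier does the step `c1ccc(cc1)-c1cc(-[c:1]2[cH:8][c:5](ccc2)OCCn2c(cnc2C)[N+](=O)[O-])nc2ccc(cc21)Br.[CH3:6]>>c1(-c2c3cc(Br)ccc3nc([C:1]3=CC=C[C:5]([C@H:8]3[CH3:6])OCCn3c(C)ncc3[N+]([O-])=O)c2)ccccc1` have, and how long is the forming C8-C6 bond at its transition state?

The forecaster judged the attack at C8 to be favourable. It reasoned that the unpaired electron in the adduct would spread over the carbons next to C8 and the one opposite it. The forecaster inferred that this electron would sit on both C1 and C5, where both substituents could help. The forecaster expected the larger effect at C1, where the quinoline ring should extend the delocalization. The oxygen lone pair at C5 should offer modest stabilization. Both effects should be partly felt at the transition state, and they should bring the barrier somewhat below that for addition to unsubstituted benzene. The forecaster assumed that the methyl radical would be nearly neutral in polarity, so it reasoned that the remote nitro group should matter little. The forecaster thought that hindrance would be slight with only hydrogen on C8. Attraction between the incoming radical and the large aromatic system might lower the energy slightly. The forecaster expected an early transition state for an addition that should release energy. It expected only slight pyramidalization at C8. It also expected the forming C8-C6 bond to remain longer than a normal single bond.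

As drawn, the step is an attack of a small carbon radical on a carbon of a six-membered aromatic ring. In the reactant, C8 is a ring CH between C1, which bears the quinoline substituent, and C5, which bears the ether oxygen. The new bond is C8-C6. C5-C8 and C1-C8 are ring bonds of the aromatic reactant, and each turns into a single bond in the product.

For the energies, the scale is gas-phase electronic energy, from the separate molecules. A neural network potential named OrbMol v2 supplied geometries and energies.

The step comes with a reaction energy of -22.2 kcal/mol between the separate, relaxed molecules of both sides. For the addition of the methyl radical, the calculation returns a 5.2 kcal/mol barrier. The blind forecast of 6.0 kcal/mol for the barrier lies 0.8 kcal/mol over the calculated value. The path was traced from one initial conformer.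

The geometry remains to be answered, beginning with the two ring bonds. The reactant has C5-C8 measuring 1.39 Å at the reactant end of the path and a C1-C8 distance of 1.39 Å in the path's first minimum. The transition state has C5-C8 measuring 1.41 Å at the saddle point and a C1-C8 distance of 1.41 Å at the saddle point. The optimised product has C5-C8 measuring 1.50 Å at the product end of the path and a C1-C8 distance of 1.51 Å at the end of the path, along with C8-C6 measuring 1.55 Å at the product end. The saddle point itself shows a C8-C6 length of 2.23 Å in the transition structure. The forecast of 2.30 Å for C8-C6 is 0.07 Å longer than the calculated value. The potential aims to copy ωB97M-V/def2-TZVPD. A fit to DFT on like steps raised the energy of the separated reactants by four tenths of a kcal/mol.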